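`O=[N+]([O-])c1ccc([CH:7]=[O+:8][BH3-:1])cc1`

Bonds to make and break, by label: H1-C7 and B1-H1, in `O=[N+]([O-])c1ccc([CH:7]=[O+:8][BH3-:1])cc1>>O=[N+]([O-])c1ccc([CH2:7][O:8][BH2:1])cc1`.

The step drawn here, read from left to right, is a hydride shift from boron to carbon in the Lewis adduct of a borane and a carbonyl compound.

The left side is one species: para-nitrobenzaldehyde with a borane bound at its carbonyl oxygen. The atoms that react form a short chain, C7, O8, B1, with H1 on the boron end. C7 is the aldehyde carbon. It carries the benzene ring, one hydrogen of its own and a double bond to O8. O8 bears a formal plus charge and has B1 as its second neighbour. B1 bears a formal minus charge and has four neighbours: O8, H1 and two further hydrogens, which stay on B1 on both sides of the arrow. The nitro group stands para to the ring carbon that carries C7, with its own formal plus on nitrogen and formal minus on one oxygen, so the species as a whole is neutral. The ring and the nitro group are drawn alike on both sides, and none of their bonds changes.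

H1 is bonded to B1 on the left and to C7 on the right, and O8 stands between those two atoms. One bond forms and one breaks. C7-O8 drops to a single bond. B1-O8 is drawn as a single bond on both sides.

New in the product is the H1-C7 bond: C7 now bears two hydrogens, O8 has lost its formal charge and links C7 to B1, and B1, also free of formal charge, has three neighbours, O8 and two hydrogens.

Geometries from B3LYP-D3(BJ)/def2-SVP; on them electronic energies in the gas phase, barriers from the reactant at its lowest located minimum.

The barrier of this step: 15.3 kcal/mol at B3LYP-D3(BJ)/def2-SVP; 13.2 kcal/mol at ωB97M-V/def2-TZVP; the move, -2.1 kcal/mol.

Eight of ten of the 120 steps of its class computed alike show a move between -2.6 kcal/mol and -0.8 kcal/mol, with a median of -1.8 kcal/mol: this step lies inside that span.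

For a next step of this class computed alike: add the class's median to the barrier at B3LYP-D3(BJ)/def2-SVP and allow for 1.0 kcal/mol: in eight of ten or more of these steps the sum lay that near the barrier at ωB97M-V/def2-TZVP.

This step's own sum, 13.5 kcal/mol, misses its barrier at ωB97M-V/def2-TZVP by 0.3 kcal/mol: within the allowance; with nothing added the two barriers lie 2.1 kcal/mol apart; this step is itself among the 120 steps counted.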